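In the reactant `[CH2:7]=[CH:4]/[CH:8]=[CH:1]\[C:2](=[C:9]=O)C(C)C`, C2 carries an isopropyl group and is doubly bonded to C9, the ketene carbon, which holds the oxygen. From C2 a chain of four carbons runs through C1, C8 and C4 to the methylene end C7. The isopropyl group is on a direct neighbour of C9, and C7 carries two hydrogens and no other group. The step as drawn is `CC(C)[C:2](/[CH:1]=[CH:8]\[CH:4]=[CH2:7])=[C:9]=O>>CC(C)[C:2]1=[CH:1][CH:8]=[CH:4][CH2:7][C:9]1=O`. As drawn, from left to right, this step is a six-electron ring closure of a dienylketene to a cyclohexa-2,4-dienone. The product `CC(C)[C:2]1=[CH:1][CH:8]=[CH:4][CH2:7][C:9]1=O` holds a six-membered ring. C9-C7 forms, and it is the one new bond. C2-C1 rises to a double bond, and C8-C4 rises to a double bond. C9-C2 drops to a single bond, C1-C8 drops to a single bond, and C4-C7 drops to a single bond.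

How far has the new bond come at the saddle point? Do the other bonds keep pace with it? Does charge shift on the two atoms that the new bond joins? How high is the barrier, and where does the step end?

Charges are IAO charges and bond orders are Wiberg bond orders in the IAO basis, at B3LYP-D3(BJ)/def2-SVP. The optimised saddle point carries a single imaginary frequency of 466i cm-1. The new bond appears there with C9-C7 measuring 2.25 Å at the transition state, against C9-C7 measuring 1.53 Å at the product end of the path. Its order stands at a C9-C7 bond order of 0.27 at the transition state, and C9-C7 has made 26% of its change in bond order. The saddle point is early. Along the chain, the two bonds bound for double-bond status show a C2-C1 bond order of 1.26 at the transition state and a C8-C4 bond order of 1.26. The three bonds that end as single bonds show a C9-C2 bond order of 1.45, a C1-C8 bond order of 1.57 and a C4-C7 bond order of 1.62. Along the path the bonds change in one stage. Charge comes next. The carbon that bears the oxygen has a charge of 0.43 e on C9 at the reactant end of the path, beside a charge of 0.38 e on C9 at the transition state. The methylene end has a charge of -0.29 e on C7 at the reactant end of the path, beside a charge of -0.33 e on C7 at the transition state.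

The energies remain. For these, the level is ωB97M-V/def2-TZVP//B3LYP-D3(BJ)/def2-SVP in the gas phase and the energies are given in electronic energy, unless something else is named; a barrier is counted from the minimum at the reactant end of the path. The calculation gives a barrier in electronic energy above the minimum at the reactant end of the path at ωB97M-V/def2-TZVP//B3LYP-D3(BJ)/def2-SVP in the gas phase that comes to 9.6 kcal/mol. Beyond the saddle point the path ends in the closed ring, with a reaction energy in electronic energy between the minima at the two ends of the path at ωB97M-V/def2-TZVP//B3LYP-D3(BJ)/def2-SVP in the gas phase that comes to -33.6 kcal/mol.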